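Let us put the step on the board and read it slowly: `N([C@@H]1CCC[N:1](C1)Cc1ccc[nH]1)c1cc2c([nH]nc2)cc1.C[CH2:5][Br:6]>>C[CH2:5][N@@+:1]1(Cc2ccc[nH]2)CCC[C@@H](Nc2ccc3[nH]ncc3c2)C1.[Br-:6]`.

The forecaster reasoned that N1 should attack C5 from the back and that bromide should leave in one substitution. As drawn, the step is a halide displacement at carbon by a tertiary amine.

We can read the rest off the drawing. N1 belongs to a six-membered ring, and it bears a methylene group linked to a pyrrole. C5 is a methylene carbon bearing a methyl group and Br6. In the product N1 has a formal positive charge and four bonds to carbon, and bromide is an anion. N1-C5 forms and C5-Br6 breaks.

The forecaster argued that two neutral partners would become a cation and an anion with nothing to screen the charge. It reasoned that this separation should raise the barrier. A fairly basic N1 should help, the forecaster thought. It expected the ring and the arm on N1 and the methyl group on C5 to raise the barrier somewhat. The hydrogen on the pyrrole nitrogen might reach toward the departing bromide, and the forecaster thought that this contact should lower the barrier. It reasoned that the short arm could reach only partially. The forecaster concluded with one figure for the barrier.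

For the geometry the forecaster pictured a late transition state. It reasoned that C5-Br6 should be well stretched there from its normal length. It expected N1-C5 to be fairly advanced as well. The forecaster reasoned that the groups on N1 should keep this bond somewhat long.

Now we turn to the calculation. Energies and geometries stem from a neural network potential named OrbMol v2. Gas-phase free energy (1 atm, 298 K, low modes after Grimme) is meant, measured from the two partners' complex, save where noted.

How high is the climb for this step? The calculation returns a barrier of 30.7 kcal/mol. The blind guess of 26.0 kcal/mol for the barrier ended up 4.7 kcal/mol too low. A single starting conformer stands behind the barrier.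

How far have the two bonds changed at the transition state? The charges and the Wiberg bond orders stem from GFN2-xTB. On the board we write an N1-C5 bond order of 0.34 in the transition structure and a C5-Br6 bond order of 0.54.

Now the lengths, and we take the bond to bromine: the optimised structures have C5-Br6 at 1.95 Å in the path's first minimum and C5-Br6 at 2.51 Å at the saddle. The forecast of 2.50 Å for C5-Br6 ended up 0.01 Å too short.

For the new bond to nitrogen we write down N1-C5 at 1.52 Å at the product end and N1-C5 at 2.02 Å in the transition state. The guess of 2.05 Å for N1-C5 ended up 0.03 Å too long. The potential was trained to match ωB97M-V with def2-TZVPD.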